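`Clc1ccccc1[C:6](=[CH2:4])/[CH:1]=[CH:7]\[CH3:3]`

The bond to be made is H3-C4 and the bond to be broken is H3-C3, in the reaction `Clc1ccccc1[C:6](=[CH2:4])/[CH:1]=[CH:7]\[CH3:3]>>Clc1ccccc1/[C:6]([CH3:4])=[CH:1]/[CH:7]=[CH2:3]`. As drawn, from left to right, this step is a [1,5]-sigmatropic hydrogen shift. The reactant is an open-chain conjugated diene with an aryl substituent and no formal charge. Its five-carbon backbone runs C4, C6, C1, C7, C3. C4 is a methylene end doubly bonded to C6; C1 and C7 each carry one hydrogen and share the second double bond; C3 is a methyl group on C7, and H3 is one of its three hydrogens. The double bond between C1 and C7 is drawn cis, with C6 and C3 on the same side of it.

The product is again an open-chain conjugated diene on the same five carbon atoms, now with its double bonds between C3 and C7 and between C1 and C6. C3 has become the methylene end with two hydrogens, and C4 is a methyl group on C6 that holds the former H3. In the product, C4 and C7 stand on the same side of the double bond between C1 and C6, and the aryl group stands on the opposite side.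

H3 therefore passes from one end of the chain to the other. H3-C4 forms as a new bond and H3-C3 breaks. C3-C7 rises to a double bond and C1-C6 rises to a double bond, while C7-C1 drops to a single bond and C6-C4 drops to a single bond. The carbon atoms stay linked in the same sequence, and each of the four bonds of the chain changes its order in the same step.

The groups at the reacting atoms are few. C3, which gives up H3, is bonded to C7 and otherwise to hydrogens alone. C4, which receives H3, is bonded to C6 and otherwise to hydrogens alone. C1 and C7 bear one hydrogen each and no further group. C6 carries no hydrogen; it bears the ortho-chlorophenyl group, so the aryl group stands on the carbon neighbouring the atom that receives H3. The chlorine sits on the benzene ring, on the ring carbon adjacent to the one bonded to C6.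

At B3LYP-D3(BJ)/def2-SVP in the gas phase: electronic energies, counted from the minimum at the reactant end of the path; a bond's progress is the share made of its change in Wiberg bond order between the path's two ends. 31.7 kcal/mol up to the saddle point, -1.0 kcal/mol from end to end of the path. The saddle point has H3-C4 at 1.44 Å (bond order 0.46) and H3-C3 at 1.43 Å (bond order 0.47). At the saddle point the two forming and breaking bonds have come 50% of their way on the mean; its class, 508 steps computed alike, has a median of 49%, with eight of ten from 47% to 51%: this step lies at the upper edge of that span, within a point of its end. Up to a reaction energy of -3.4 kcal/mol, their median, these steps make up the half with the lower reaction energies, with saddle points at a median of 49%; the other half at 50%: within a point of each other: in this class the two halves do not part; this step is of the half with the higher reaction energies. Three classes, computed alike and ordered by their median reaction energies, each with that median and, behind it, the median of how far the bonds have come at its saddle points: 45 steps of the kind an addition of a singlet carbene to an alkyne (a cyclopropene forms): -66.8 kcal/mol, 26%; 94 steps of the kind a six-electron ring closure of a dienylketene to a cyclohexa-2,4-dienone: -28.2 kcal/mol, 28%; this step's own class, 508 steps: -3.4 kcal/mol, 49%. Eight of ten or more of the steps of this step's class keep within 2 points of its median; allow for as much on a next step of the class.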